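Start at the reactant end of the path, where every bond still stands as drawn. The whole step on one line is `CC[B:2](CC)[CH2:3]/[CH:7]=[CH:6]/COC>>CC[B:2](CC)[C@@H:6](COC)[CH:7]=[CH2:3]`. As drawn, from left to right, this step is a 1,3-borotropic shift of an allylboron compound.

The reactant, `CC[B:2](CC)[CH2:3]/[CH:7]=[CH:6]/COC`, is an open chain with a boron atom at one end. B2 carries two ethyl groups and a methylene carbon, C3. C3 is bonded to C7, and C7 is joined by a double bond to C6, drawn trans. C7 and C6 each hold one hydrogen. C6 also carries the methoxymethyl group: a methylene unit, then an oxygen with a methyl group on it. So the ether oxygen stands one carbon away from C6.

The product, `[CH2:3]=[CH:7][C@H:6](COC)[B:2](CC)CC`, is made of the same atoms, joined differently. B2 still carries both ethyl groups, but its third carbon is now C6. C6 holds four different groups: the boron, a hydrogen, the methoxymethyl group and C7. That makes C6 a stereocentre, and the product is drawn with one definite configuration there. C7 and C3 now make up a vinyl group on C6, with C3 as its bare methylene end.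

Now the changes, read straight off the two drawings. At boron, one bond forms and one breaks: B2-C6 forms and B2-C3 breaks. In the carbon chain, C3-C7 rises to a double bond and C7-C6 drops to a single bond. The three carbons C3, C7 and C6 stay linked in that sequence from one end of the step to the other, so the boron has changed places along the chain and the double bond has shifted the opposite way. The two ethyl groups and the methoxymethyl group come through as drawn, with none of their bonds touched. Neither structure has a ring or a formal charge, and one molecule goes in and one comes out, with no second partner. Where between these two ends does the saddle point lie?

Counted from the minimum at the reactant end of the path, the energies are electronic, at B3LYP-D3(BJ)/def2-SVP in the gas phase; how far a bond has come is measured by the share made of its change in Wiberg bond order from end to end of the path. 12.9 kcal/mol up to the saddle point, +3.1 kcal/mol from end to end of the path. The saddle point in numbers: B2-C6 1.78 Å (bond order 0.62) and B2-C3 1.86 Å (bond order 0.56). The 155 steps of its class, computed alike, have a median of 54% for how far the two forming and breaking bonds have come at the saddle point, and eight of ten lie between 50% and 59%; here it is 55% on the mean: this step lies inside that span. These steps split at their median reaction energy, +4.5 kcal/mol: the less uphill half has its saddle points at a median of 53%, the other half at 54%: within a point of each other: in this class the two halves do not part; this step is of the less uphill half. Taken class by class, 167 classes computed alike: the classes' saddle points lie at a median of 26% in the third with the most downhill median reaction energies (-107.9 kcal/mol to -35.0 kcal/mol), 39% in the middle third, 51% in the third at the uphill end (-7.8 kcal/mol to +38.4 kcal/mol); this step's class, at +4.5 kcal/mol, belongs to the last third; for related steps textbooks know this direction, the more downhill the earlier the saddle point, as the Hammond postulate. A next step of this step's class has 5 points to allow for around the class's median: eight of ten or more of its steps keep within that.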